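In `FC(F)[CH2:7][OH:8].COC(=O)C[N:2]=[CH2:6]>>FC(F)[CH:7]=[O:8].COC(=O)C[NH:2][CH3:6]`, C7 is the alcohol carbon: it carries O8, H7 and a difluoromethyl group, and O8 carries H8. In the other reactant, N2 is joined to the methylene end C6 by a double bond, and its other substituent is a methylene group attached to the carbonyl carbon of a methyl ester. The step drawn here, read from left to right, is an uncatalysed transfer of two hydrogens from an alcohol to an imine. Reading the two sides against each other, H7 passes from C7 to C6, and H8 passes from O8 to N2. So H7-C6 forms, H8-N2 forms, H7-C7 breaks and O8-H8 breaks. C7-O8 rises to a double bond, and C6-N2 drops to a single bond. In the drawn products, C7 keeps the difluoromethyl group, N2 keeps the methylene group of the ester side, and C6 ends as a methyl group on N2.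

The saddle point and the minima on both sides were optimised at B3LYP-D3(BJ)/def2-SVP, and every other level is a single point on those geometries. What height does this saddle point have above the separated molecules, and how far does that number differ from one level to another? The setting, unless another is named: electronic energy, B3LYP-D3(BJ)/def2-SVP, the gas phase, with a barrier measured from the separated molecules. Two single-point levels stand beside the geometry's own, and each is taken in turn. For the first of them, with B3LYP-D3(BJ)/def2-SVP as the reference, B3LYP/6-31G(d)//B3LYP-D3(BJ)/def2-SVP gives a barrier, counted from the separated molecules, that is 9.4 kcal/mol higher, in electronic energy in the gas phase. For the second, with B3LYP-D3(BJ)/def2-SVP as the reference, ωB97X-D/def2-TZVP//B3LYP-D3(BJ)/def2-SVP gives a barrier, counted from the separated molecules, that is 10.3 kcal/mol higher, in electronic energy in the gas phase. As for the heights themselves, level after level on the same structures (the saddle point and the minima on both sides, from B3LYP-D3(BJ)/def2-SVP), the barrier in electronic energy above the separated molecules in the gas phase reads 16.0 kcal/mol at B3LYP-D3(BJ)/def2-SVP, 25.4 kcal/mol at B3LYP/6-31G(d) and 26.3 kcal/mol at ωB97X-D/def2-TZVP.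

The two sides of the step also differ in energy, and the same three levels apply. For the geometry's own level, the calculation gives a reaction energy of -4.4 kcal/mol at B3LYP-D3(BJ)/def2-SVP in the gas phase, in electronic energy, between the separate, relaxed molecules of the two sides. The first single-point level yields a reaction energy of -5.0 kcal/mol at B3LYP/6-31G(d)//B3LYP-D3(BJ)/def2-SVP in the gas phase, in electronic energy, between the separate, relaxed molecules of the two sides. The second ends the series with a reaction energy of -4.2 kcal/mol at ωB97X-D/def2-TZVP//B3LYP-D3(BJ)/def2-SVP in the gas phase, in electronic energy, between the separate, relaxed molecules of the two sides.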